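`CC/[N:1]=[C:3](C)/[CH:9]=[C:5](/C)[O:4][C:2](C)=O>>CC[N:1](/[C:3](C)=[CH:9]\[C:5](C)=[O:4])[C:2](C)=O`

`C[C:2](=O)[O:4]/[C:5](C)=[CH:9]\[C:3](C)=[N:1]\c1ccncc1>>C[C:2](=O)[N:1](c1ccncc1)/[C:3](C)=[CH:9]\[C:5](C)=[O:4]`

One class holds both reactions shown: taken from left to right as drawn, either one is a 1,5-shift of an acyl group from oxygen to nitrogen.

The ethyl member and the 4-pyridyl member share one frame: a chain of five atoms, N1, C3, C9, C5 and O4, with a methyl group on C3, a methyl group on C5 and a hydrogen on C9, plus an acetyl group whose carbonyl carbon is C2. On the left-hand side of each reaction stands one molecule with the acetyl group on O4, a double bond from N1 to C3 and a double bond from C9 to C5. On the right-hand side stands one isomeric molecule, with the acetyl group on N1 as an amide and a ketone at C5.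

The new bond on the right-hand side is N1-C2, which forms. O4-C2 is the bond that breaks. C3-C9 rises to a double bond, and so does C5-O4. N1-C3 drops to a single bond, and so does C9-C5.

The one group that changes from member to member is the group on N1: an ethyl group in the ethyl member, a 4-pyridyl ring in the 4-pyridyl member. On both sides it sits directly on N1, an atom whose bonds change. In the ethyl member a methylene carbon is bound to N1. In the 4-pyridyl member a ring carbon is bound to N1, and the ring nitrogen stands three bonds from that carbon.

A reaction energy is, for both members, the difference between the reactant and the product, each at its lowest located minimum, left-hand side subtracted from right-hand side; neither kind of energy has structures of its own: structures and harmonic frequencies are those of B3LYP-D3(BJ)/def2-SVP; which member has the lower, that is the more negative, reaction energy is said only for differences above 1.0 kcal/mol; neither the level nor the medium changes: each number is a reaction energy at B3LYP-D3(BJ)/def2-SVP in the gas phase; free energy is meant at 298.15 K, with each molecule as an ideal gas at 1 atm.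

Taken in electronic energy, the reaction energy is -11.5 kcal/mol in the ethyl member's case and -5.1 kcal/mol in the 4-pyridyl member's; the ethyl member's reaction energy is the lower of the two, by 6.4 kcal/mol.

For the reaction energy in free energy the calculation returns -10.0 kcal/mol for the ethyl member and -3.8 kcal/mol for the 4-pyridyl member: a difference of 6.2 kcal/mol, and the ethyl member lies lower.

The difference, the 4-pyridyl member's reaction energy less the ethyl member's, is what a formal exchange would cost or give: the 4-pyridyl member's reaction forwards together with the ethyl member's backwards.

Between electronic energy and free energy the shifts in reaction energy are +1.5 kcal/mol for the ethyl member, +1.3 kcal/mol for the 4-pyridyl member; the difference was +6.4 kcal/mol and becomes +6.2 kcal/mol: a change of 0.2 kcal/mol.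

For this class the count runs over 168 pairs, which draw on 147 reactions: 0.6 kcal/mol is the median size of a difference's change, 1.5 kcal/mol that of a reaction energy's shift; in eight pairs out of ten the change is 1.1 kcal/mol or less; a lower member is named in electronic energy in 107 pairs; in free energy that member stays lower in 98, gives way in none, and the call is too close in 9; this pair was itself counted.

If a further pair from the class is to be judged, the difference in electronic energy is kept as the estimate in free energy, with 1.1 kcal/mol either way covering eight cases out of ten; in 98 of the 107 ranked pairs the lower member stays the same; for a single reaction energy the median shift is 1.5 kcal/mol, two times the difference's 0.6 kcal/mol or more; the 1.1 kcal/mol reflects how the differences scatter, not how accurate the harmonic treatment is.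

This pair: a change of 0.2 kcal/mol in the difference, within the 1.1 kcal/mol that covers eight pairs in ten; the ranking is the same both times: the ethyl member lies lower in electronic energy and in free energy.

How often such an estimate holds was counted on some computed cases of the class; for further cases it may hold less often.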